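`CCC(C)(C)[S@H+:2][Si-:7](C)C`

On the left of the arrow, S2 carries H2, a tert-pentyl group and Si7, and Si7 carries two methyl groups: `CCC(C)(C)[S@H+:2][Si-:7](C)C>>CCC(C)(C)[S:2][SiH:7](C)C`. The step drawn here, read from left to right, is a shift of a hydrogen from sulfur to silicon in the Lewis adduct of a silylene with a single thiol molecule, the second half of the insertion into the S-H bond, computed in the gas phase. The carbon bound to S2 bears two methyl groups and an ethyl group. In the reactant `CCC(C)(C)[SH+:2][Si-:7](C)C`, S2 bears a formal positive charge and Si7 a formal negative charge. H2 passes from S2 to Si7: the S2-H2 bond breaks and the Si7-H2 bond forms. The product `CCC(C)(C)[S:2][SiH:7](C)C` is a neutral silane with both formal charges gone, in which S2 has two bonds, to the tert-pentyl carbon and to Si7, and Si7 has four, to S2, the former H2 and the two methyl carbons. The level is B3LYP-D3(BJ)/def2-SVP throughout, and the kind of energy is electronic; the structures are the gas-phase ones throughout, and a solvent model is laid on them in single-point calculations; as its zero a barrier has the reactant at its lowest located minimum. This step has a barrier of 12.8 kcal/mol in the gas phase and one of 14.2 kcal/mol in a conductor-like polarizable continuum model of toluene, and the shift is +1.4 kcal/mol. With 141 steps of this class counted, a median shift of +2.0 kcal/mol is found, and a span of +1.5 kcal/mol to +2.4 kcal/mol for eight of ten; this step is one of the counted; it lies below that span. When a further step of the class is taken up, to get the barrier in the conductor-like model of toluene, add 2.0 kcal/mol to the one in the gas phase; the margin on that is 0.5 kcal/mol, the farthest that the span runs from its median; the margin is on the shift alone, not on how true the continuum model is. On the present step 12.8 kcal/mol plus 2.0 kcal/mol comes out at 14.8 kcal/mol; the barrier computed in the conductor-like model of toluene is 14.2 kcal/mol; the gap, 0.6 kcal/mol, lies outside the margin; with nothing added the gap would be 1.4 kcal/mol.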